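In `C/[N+:3]([O-:7])=[CH:5]/c1cccc(C#N)c1.FC(F)(F)[C:1]#[CH:6]>>C[N:3]1[O:7][CH:6]=[C:1](C(F)(F)F)[C@@H:5]1c1cccc(C#N)c1`, C5 carries a hydrogen and an aryl ring with a cyano group in the meta position, and N3 next to it bears a methyl group and O7. On the other partner, C1 bears the trifluoromethyl group and C6 is the terminal carbon with its hydrogen. The step drawn here, read from left to right, is a 1,3-dipolar cycloaddition of a nitrone to an alkyne. Two new bonds form, C5-C1 and O7-C6. C5-N3 drops to a single bond, and C1-C6 goes from a triple to a double bond. The product holds a five-membered ring of N3, O7, C6, C1 and C5.

The forecaster reasoned that the trifluoromethyl group would make the alkyne strongly electron-poor. It reasoned that the main interaction would run from the filled dipole orbital into the empty alkyne orbital. The forecaster expected the aryl ring with its meta cyano group to dampen the nitrone's donor ability slightly, and it expected the electron-poor alkyne to compensate. From the structures one would expect a barrier somewhat below that of an unactivated alkyne. The forecaster argued that two strong sigma bonds should replace a weak alkyne pi bond and the nitrone's delocalized pi system. It expected the loss of that delocalization and of the aryl conjugation at C5 to offset part of the gain. The forecaster concluded that the electronic energy should be strongly downhill.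

The height of the barrier is the first question, and the setting, unless another is named: electronic energy, ωB97M-V/def2-TZVP//B3LYP-D3(BJ)/def2-SVP, the gas phase, with a barrier measured from the separated molecules. The calculation finds a barrier that comes to 9.5 kcal/mol in electronic energy above the separated molecules at ωB97M-V/def2-TZVP//B3LYP-D3(BJ)/def2-SVP in the gas phase. The blind forecast of 15.0 kcal/mol for the barrier in electronic energy above the separated molecules at ωB97M-V/def2-TZVP//B3LYP-D3(BJ)/def2-SVP in the gas phase turned out 5.5 kcal/mol too high.

Zero-point energy comes in next, with a barrier that comes to 10.3 kcal/mol in electronic energy with zero-point energy above the separated molecules at ωB97M-V/def2-TZVP//B3LYP-D3(BJ)/def2-SVP in the gas phase. Enthalpy brings a barrier that comes to 10.0 kcal/mol in enthalpy above the separated molecules at ωB97M-V/def2-TZVP//B3LYP-D3(BJ)/def2-SVP in the gas phase. The harmonic free energy then stands at a barrier that comes to 21.7 kcal/mol in free energy (harmonic, 1 atm) above the separated molecules at ωB97M-V/def2-TZVP//B3LYP-D3(BJ)/def2-SVP in the gas phase. The barrier, counted from the separated molecules, rises by 12.2 kcal/mol when free energy (harmonic, 1 atm) takes the place of electronic energy at B3LYP-D3(BJ)/def2-SVP in the gas phase. Grimme's treatment of the low modes gives a barrier that comes to 23.3 kcal/mol in free energy (low modes after Grimme, 1 atm) above the separated molecules at ωB97M-V/def2-TZVP//B3LYP-D3(BJ)/def2-SVP in the gas phase. A standard state is the fixed reference concentration or pressure at which each species enters a free energy. At the molar standard state the harmonic treatment has a barrier that comes to 19.9 kcal/mol in free energy (harmonic, 1 M) above the separated molecules at ωB97M-V/def2-TZVP//B3LYP-D3(BJ)/def2-SVP in the gas phase. The same standard state with the low modes after Grimme has a barrier that comes to 21.5 kcal/mol in free energy (low modes after Grimme, 1 M) above the separated molecules at ωB97M-V/def2-TZVP//B3LYP-D3(BJ)/def2-SVP in the gas phase.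

Where the count begins is the next question. As for the distance between the two zeros, counted from the complex of the two partners the barrier in electronic energy at B3LYP-D3(BJ)/def2-SVP in the gas phase is 9.6 kcal/mol higher than counted from the separated molecules. The depth of the complex is no sharp number here: in a double-zeta basis close partners borrow each other's basis functions, and that lowers both the complex and the transition state by a few kcal/mol against the separated molecules. The calculation then has a barrier that comes to 16.5 kcal/mol in electronic energy above the complex of the two partners at ωB97M-V/def2-TZVP//B3LYP-D3(BJ)/def2-SVP in the gas phase. The free-energy counterpart from the same zero is a barrier that comes to 17.6 kcal/mol in free energy (low modes after Grimme, 1 M) above the complex of the two partners at ωB97M-V/def2-TZVP//B3LYP-D3(BJ)/def2-SVP in the gas phase.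

The step leads to the ring. The two sides show a reaction energy that comes to -54.3 kcal/mol in electronic energy between the separate, relaxed molecules of the two sides at ωB97M-V/def2-TZVP//B3LYP-D3(BJ)/def2-SVP in the gas phase. The blind forecast of -43.0 kcal/mol for the reaction energy in electronic energy between the separate, relaxed molecules of the two sides at ωB97M-V/def2-TZVP//B3LYP-D3(BJ)/def2-SVP in the gas phase turned out 11.3 kcal/mol too high. The path itself has a reaction energy that comes to -47.3 kcal/mol in electronic energy between the minima at the two ends of the path at ωB97M-V/def2-TZVP//B3LYP-D3(BJ)/def2-SVP in the gas phase. The geometry method gives a reaction energy that comes to -43.3 kcal/mol in electronic energy between the minima at the two ends of the path at B3LYP-D3(BJ)/def2-SVP in the gas phase.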